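On seeing `N[C:4](=O)[CH2:5][CH:6](O)[OH:8]` set against `O[CH:6]=[CH2:5]` and `N[C:4](=O)[OH:8]`, the forecaster pictured a single fragmentation through a ring of four reacting atoms, C4, C5, C6 and O8. The drawn structures show what has to happen. O8 is one of the two hydroxyl oxygens on C6, and C6 is joined through the methylene carbon C5 to the amide carbon C4. In the products O8 sits on C4. Hence C4-O8 forms, C5-C4 breaks and C6-O8 breaks, while C6-C5 rises to a double bond in the enol.

The forecaster reasoned that a shift of a heavy atom across so small a ring should be strongly activated. It thought that poor overlap in the ring would keep the barrier up. Some relief was expected from the substituents: the forecaster argued that the amide carbon could take up the lone pair of the incoming oxygen, and that the amino group would support positive character developing on C4. The second hydroxyl group on C6 was thought to help push O8 out as the double bond develops. The forecaster concluded that the constraint of the ring would still outweigh these aids, and it reasoned toward a barrier on that footing.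

For the geometry, the forecaster expected the breaking carbon-carbon bond to be the one stretched further beyond its normal length. The breaking carbon-oxygen bond should be stretched less, the forecaster argued, because the oxygen would have to stay close to both carbons to bridge them. With breaking and forming expected to be advanced to like degrees, the forecaster judged that the transition state would sit midway along the path.

Turning to the optimised structures, the carbon-carbon bond comes up for inspection at once. The reactant minimum has a C5-C4 distance of 1.52 Å at the reactant end of the path, and the saddle point has a C5-C4 distance of 1.80 Å at the transition state. The forecast of 2.05 Å for C5-C4 came out 0.25 Å too long. The departing oxygen is the next question. The calculation starts from a C6-O8 distance of 1.39 Å at the reactant end of the path and arrives at a C6-O8 distance of 2.08 Å at the transition state. For this bond, the forecast of 1.90 Å for C6-O8 came out 0.18 Å too short. The guess that C5-C4 would be stretched further than C6-O8 did not hold. The new bond to the amide carbon shows a C4-O8 distance of 1.64 Å, against a C4-O8 distance of 1.38 Å at the product end of the path. The stationary point carries a single imaginary frequency of 639i cm-1, and in that mode C5-C4 makes up 40% of the stretching of the three forming and breaking bonds in the imaginary mode.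

How high does this structure lie? A convention is needed for the answer: what follows is electronic energy at M06-2X/def2-TZVP on geometries from B3LYP-D3(BJ)/def2-SVP in the gas phase wherever nothing else is named, with each barrier counted from the minimum at the reactant end of the path. The climb from the geminal diol to the four-membered saddle point comes out as a barrier of 78.2 kcal/mol in electronic energy above the minimum at the reactant end of the path at M06-2X/def2-TZVP//B3LYP-D3(BJ)/def2-SVP in the gas phase. On the energy, the blind forecast of 58.0 kcal/mol for the barrier in electronic energy above the minimum at the reactant end of the path at M06-2X/def2-TZVP//B3LYP-D3(BJ)/def2-SVP in the gas phase came out 20.2 kcal/mol too low. The fragments at the far side correspond to a reaction energy of 11.6 kcal/mol in electronic energy between the minima at the two ends of the path at M06-2X/def2-TZVP//B3LYP-D3(BJ)/def2-SVP in the gas phase.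

There remains the question of how far each bond has come at the saddle point. Throughout this part, the charges are IAO charges and the bond orders are of Wiberg's kind, in the IAO basis, at B3LYP-D3(BJ)/def2-SVP. The computed orders give C4-O8 with a bond order of 0.60 at the transition state and C6-C5 with a bond order of 1.24. For the two breaking bonds, the bond order of C6-O8 at the transition state, 0.26, is smaller than that of C5-C4, 0.58. In terms of progress, C6-O8 has made 75% of its change in bond order at the transition state, whereas C5-C4 has made 40% of its change in bond order. For the forming bond, C4-O8 has made 61% of its change in bond order. Over the whole ring, the three forming and breaking bonds have made 59% of their change in bond order on average. As to where the saddle point stands on the path, the blind forecast that the transition state would be central holds: the saddle point is central.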